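The bonds to be made and broken carry their atom labels in the reaction `[BH3-:7][NH3+:9].Cc1ccc(/[CH:1]=[N:6]/C)cc1>>[BH2:7][NH2:9].Cc1ccc([CH2:1][NH:6]C)cc1`. The step drawn here, read from left to right, is a transfer of two hydrogens from an amine borane to an imine. H9-N6 and H7-C1 are the two new bonds, while H9-N9 and B7-H7 are the two that break. The amine borane is a small molecule in which the B7-N9 bond joins one boron to one nitrogen. It is drawn with a formal negative charge on B7 and a formal positive charge on N9. B7 carries H7 and two further hydrogens, and N9 carries H9 and two further hydrogens, so the two hydrogens that leave this molecule start on neighbouring atoms. The imine is a neutral molecule built on a six-membered benzene ring. One ring carbon bears a methyl group, and the ring carbon opposite it bears the imine carbon C1. C1 carries one hydrogen and is joined to N6 by a double bond, and N6 carries a second methyl group. H7 passes from B7 to C1, and H9 passes from N9 to N6. C1-N6 drops to a single bond. The benzene ring and both methyl groups stand outside the bonds that change. In the products, C1 bears two hydrogens, the former H7 among them, and N6 bears the former H9 beside its methyl group. The organic product is a secondary amine. In the other product, B7 and N9 remain joined, each with two hydrogens, and the formal charges are gone. Gas phase, electronic energies, barriers from the separated molecules; the geometries come from B3LYP-D3(BJ)/def2-SVP. This step's barrier reads 14.4 kcal/mol at B3LYP/def2-SVP and 7.0 kcal/mol at B3LYP-D3(BJ)/def2-SVP, a move by -7.4 kcal/mol. That move has a median of -7.4 kcal/mol in its class (52 steps computed alike) and runs from -8.0 kcal/mol to -6.5 kcal/mol in eight of ten: this step lies inside that span. A next step of this class computed alike: its barrier at B3LYP/def2-SVP plus the class's median, give or take 0.9 kcal/mol, is what to expect at B3LYP-D3(BJ)/def2-SVP: it held in eight of ten or more of these steps. For this step too the sum came within the allowance: 7.0 kcal/mol, 0.0 kcal/mol from its barrier at B3LYP-D3(BJ)/def2-SVP; with nothing added the two barriers lie 7.4 kcal/mol apart; this step is one of the 52 steps counted. B3LYP-D3(BJ)/def2-SVP puts this step's barrier too low: on the same geometries ωB97M-V/def2-TZVP gives 14.0 kcal/mol.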